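`CS(=O)(=O)/[CH:2]=[CH:8]/[CH:7]=[CH2:9].C[C:3]#[C:5]C#N>>CS(=O)(=O)[C@@H:2]1[CH:8]=[CH:7][CH2:9][C:3](C)=[C:5]1C#N`

`C/[CH:2]=[CH:8]/[CH:7]=[CH2:9].C[C:3]#[C:5]C#N>>C[C@@H:2]1[CH:8]=[CH:7][CH2:9][C:3](C)=[C:5]1C#N`

As drawn, from left to right, either reaction is a Diels-Alder reaction with an alkyne as the dienophile.

The single change between the two structures is the group on C2: in the methylsulfonyl member it is a sulfur atom bearing two oxygen atoms and a methyl group, and in the methyl member it is a methyl group. The rest of the drawing is common to both reactions. Each diene is an open chain of four carbons in the order C2, C8, C7, C9, with double bonds C8-C2 and C9-C7; C9 is a methylene end, and C2 bears the varied group and one hydrogen. The partner in each reaction is one alkyne, with a methyl group on C3, a cyano group on C5 and the triple bond C3-C5 between them. Two new bonds form, C9-C3 and C2-C5, and no pair of bonded atoms comes apart. C2, the atom that holds the varied group, is thus one end of the new bond C2-C5. C7-C8 rises to a double bond, C9-C7 and C8-C2 each drop to a single bond, and C3-C5 is drawn as a double bond in the product. Each product is a six-membered carbon ring, C2, C8, C7, C9, C3, C5, in which C2 is a stereocentre drawn in one configuration and C9 is a ring methylene.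

All barriers here come from one level, B3LYP-D3(BJ)/def2-SVP, in the gas phase; two barriers that lie 1.0 kcal/mol or less apart count as too close to call; the geometries come from B3LYP-D3(BJ)/def2-SVP for both kinds of energy, the harmonic frequencies from the same level; a barrier means, for both members, the height above the separated molecules; the free energies are for 298.15 K, each molecule taken as an ideal gas at 1 atm; at the saddle point the two molecules move as one: of two molecules' translation and rotation only one molecule's is left, and the free energy counts that loss where the electronic energy does not.

In electronic energy, the methylsulfonyl member has a barrier of 19.0 kcal/mol and the methyl member one of 14.8 kcal/mol; the gap is 4.2 kcal/mol, and the lower barrier is the methyl member's.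

In free energy the barrier is 32.3 kcal/mol for the methylsulfonyl member and 28.5 kcal/mol for the methyl member: the two lie 3.8 kcal/mol apart, and the methyl member has the lower barrier.

The barriers move by +13.3 kcal/mol for the methylsulfonyl member and by +13.7 kcal/mol for the methyl member between electronic energy and free energy; with its sign, as the methyl member's barrier less the methylsulfonyl member's, the gap reads -4.2 kcal/mol and then -3.8 kcal/mol: a move of 0.4 kcal/mol.

Across 215 counted pairs of 239 reactions in this class, by size, the median move is 12.5 kcal/mol for a barrier and 0.4 kcal/mol for a gap, and eight gaps of ten move by 0.7 kcal/mol or less; 138 of the pairs have a gap that is called in electronic energy: in free energy the order is kept in 126 of these, turned round in none and too close to call in 12; this pair is one of those counted.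

Should a further pair of this class come up, carry the gap over from electronic energy to free energy unchanged and allow 0.7 kcal/mol, which covers eight cases of ten; a single barrier is another matter: its median move, 12.5 kcal/mol, is at least twice the gap's, 0.4 kcal/mol; the 0.7 kcal/mol comes from the spread of the gaps' moves and says nothing of the error of the harmonic treatment.

With 0.4 kcal/mol, the move of this pair's gap lies within the allowance of 0.7 kcal/mol; and the order stands: the lower barrier is the methyl member's in electronic energy and in free energy.

How often such an estimate holds was counted on some computed cases of the class; for further cases it may hold less often.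

Outside that comparison, on the same geometries, the more reliable ωB97M-V/def2-TZVP gives electronic barriers of 27.0 kcal/mol for the methylsulfonyl member and 22.1 kcal/mol for the methyl member.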